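A forecaster working from the page alone had the drawn structures, the bonds that change, the level of theory and the medium. It had no energy, no distance and no bond order from the calculation. The step as drawn is `C[N:5]([Cl:4])[B-:3]1([c:9]2cccc(C#N)c2)OCCO1>>C[N:5]([B:3]1OCCO1)[c:9]1cccc(C#N)c1.[Cl-:4]`. As drawn, from left to right, this step is a shift of carbon from boron to nitrogen with loss of chloride. On the left, B3 carries a formal negative charge and four bonds: one to the aryl carbon C9, one to N5, and two to the oxygen atoms of a five-membered ring. N5 bears a methyl group and Cl4, and the cyano group stands meta to C9 on the aryl ring. On the right, boron has three bonds, C9 is bound to N5, and chloride stands alone. The C9-N5 bond forms, while the C9-B3 and N5-Cl4 bonds break.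

The forecaster pictured C9 carrying its bonding electrons from boron to nitrogen as chloride departed. It reasoned that the three bond changes would be coupled in one event. The forecaster thought the ring would release the aryl group readily once migration began, and it expected the two oxygen atoms to stabilise the neutral boron left behind. The forecaster reasoned that C9 would have to act as a nucleophile toward nitrogen, so the meta cyano group should slow the migration slightly. The forecaster judged that chloride would be a good leaving group and that the nitrogen-chlorine bond would be weak. It inferred that these two features would keep the barrier down. The forecaster expected the C9-B3 bond to be clearly stretched at the transition state, and it expected the N5-Cl4 bond to be elongated as well. The forecaster assumed that bond breaking and bond making would be about equally advanced, so the transition state should sit centrally between reactant and product.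

The energies from here on share one convention. The setting, unless another is named: free energy (harmonic, 1 M), ωB97M-V/def2-TZVP//B3LYP-D3(BJ)/ma-def2-SVP (with p functions on hydrogen), a conductor-like polarizable continuum model of tetrahydrofuran, with a barrier measured from the reactant at its lowest located minimum; the geometries were optimised in that medium too. The height of the step is the first question. The calculation gives a 21.5 kcal/mol barrier above the reactant at its lowest located minimum, in free energy (harmonic, 1 M) at ωB97M-V/def2-TZVP//B3LYP-D3(BJ)/ma-def2-SVP (with p functions on hydrogen) in a conductor-like polarizable continuum model of tetrahydrofuran. The blind forecast of 17.0 kcal/mol for the barrier in free energy (harmonic, 1 M) above the reactant at its lowest located minimum at ωB97M-V/def2-TZVP//B3LYP-D3(BJ)/ma-def2-SVP (with p functions on hydrogen) in a conductor-like polarizable continuum model of tetrahydrofuran proved 4.5 kcal/mol too low. For the step as a whole, the computed value is a reaction energy of -63.1 kcal/mol between the separate, relaxed molecules of the two sides, in free energy (harmonic, 1 M) at ωB97M-V/def2-TZVP//B3LYP-D3(BJ)/ma-def2-SVP (with p functions on hydrogen) in a conductor-like polarizable continuum model of tetrahydrofuran.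

The geometry comes next, beginning with the bond to boron. The optimised structures have C9-B3 at 1.64 Å at the reactant end of the path and C9-B3 at 1.75 Å at the transition state. The forecast of 1.95 Å for C9-B3 proved 0.20 Å too long. The bond to chlorine appears in the same structures as N5-Cl4 at 1.82 Å at the reactant end of the path and N5-Cl4 at 2.42 Å at the transition state. On this distance, the forecast of 2.35 Å for N5-Cl4 proved 0.07 Å too short, which counts as a hit. The new bond stands as C9-N5 at 2.16 Å, and the path ends with C9-N5 at 1.40 Å at the product end of the path.

Charges and bond orders describe the same structures in electronic terms. By bond order is meant the Wiberg bond order in the IAO basis, by charge the IAO charge, at B3LYP-D3(BJ)/ma-def2-SVP (with p functions on hydrogen). Charge on the departing atom runs from -0.12 e on Cl4 at the reactant end of the path to -0.66 e on Cl4 at the transition state. On nitrogen the pair is -0.35 e on N5 at the reactant end of the path and -0.21 e on N5 at the transition state. For the migrating carbon the comparison is -0.10 e on C9 at the reactant end of the path against -0.05 e on C9 at the transition state. For boron, 0.37 e on B3 at the reactant end of the path stands against 0.41 e on B3 at the transition state.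

The three reacting bonds show a bond order of 0.29 for C9-N5, a bond order of 0.60 for C9-B3 and a bond order of 0.36 for N5-Cl4. The bond order of C9-B3 at the transition state, 0.60, is larger than that of N5-Cl4, 0.36. Counted toward the product, C9-N5 has covered 25% of the way to its product bond order at the transition state, and C9-B3 has covered 30% of the way to its product bond order. N5-Cl4 has covered 61% of the way to its product bond order. At the transition state, C9-N5 is less advanced than N5-Cl4, and at the transition state, C9-B3 is less advanced than N5-Cl4. The breaking of N5-Cl4 thus runs further ahead of bond making than the forecaster assumed. On average the three forming and breaking bonds stand at 38% of their change in bond order at the transition state. The same structure has a synchronicity of 0.71 at the transition state. Along the path the bonds change in one stage. As to where the saddle point lies on the path, the blind forecast that the transition state would be central does not hold: this is an early transition state.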